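Start with what sits on the reacting atoms in the drawing: `C/[N:7]=[N+:4](\C)[N-:3]C.CC[C:2]#[CH:8]>>CC[C:2]1=[CH:8][N:7](C)[N:4](C)[N:3]1C`. The step drawn here, read from left to right, is a 1,3-dipolar cycloaddition of an azimine to an alkyne.

The left-hand molecule, `C/[N:7]=[N+:4](\C)[N-:3]C`, is a chain of three nitrogens, N7, N4 and N3, and each of the three carries one methyl group. N7 is the neutral end of the chain, joined to N4 by a double bond. N4 is the middle atom and bears the formal positive charge. N3 is the other end and bears the formal negative charge. The two ends of the chain therefore differ in the drawing by the double bond at N7 and the negative charge at N3, while each has the same methyl group.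

The partner, `CC[C:2]#[CH:8]`, is a small terminal alkyne. C2 is its inner carbon and carries an ethyl group, and C8 is its end carbon and carries a hydrogen. Neither molecule holds a ring.

Two bonds form, and they join the two ends of the nitrogen chain to the two alkyne carbons. N7-C8 forms between the neutral end of the chain and the carbon with the hydrogen. N3-C2 forms between the negatively charged end and the carbon with the ethyl group. In the same step, N7-N4 drops to a single bond, and the triple bond C8-C2 drops to a double bond.

The product, `CC[C:2]1=[CH:8][N:7](C)[N:4](C)[N:3]1C`, has a new five-membered ring of C2, C8, N7, N4 and N3 and carries no formal charges. C2 now bears the ethyl group, N3 and the ring double bond, and C8 bears its hydrogen, N7 and the same double bond.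

Electronic energies in the gas phase, barriers from the separated molecules; both levels on geometries from B3LYP-D3(BJ)/def2-SVP. The barrier of this step: 22.9 kcal/mol at B3LYP-D3(BJ)/def2-SVP; 26.1 kcal/mol at B3LYP-D3(BJ)/def2-TZVP; the move, +3.2 kcal/mol. For that change the class's median is +5.2 kcal/mol over 255 steps computed alike; eight of ten lie between +3.7 kcal/mol and +6.3 kcal/mol; this step lies under the lower end of that span. A next step of this class computed alike: its barrier at B3LYP-D3(BJ)/def2-SVP plus the class's median, give or take 1.5 kcal/mol, is what to expect at B3LYP-D3(BJ)/def2-TZVP: it held in eight of ten or more of these steps. Held against this step: the sum, 28.1 kcal/mol, lies 2.0 kcal/mol from the barrier at B3LYP-D3(BJ)/def2-TZVP, 26.1 kcal/mol: outside the allowance.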